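A: Start from the drawing, `[H]/N=[CH:1]\[CH:5](O)/[C:3](O)=[N:7]/C`. C5 is a carbon bearing a hydroxyl group and one hydrogen. On one side it is bonded to C1, the carbon of an imine whose nitrogen bears hydrogen. On the other side it is bonded to C3, which bears a second hydroxyl group and is doubly bonded to N7. N7 bears a methyl group.

B: And the product?

A: `[H]/N=[CH:1]\[N:7](C)/[C:3](O)=[CH:5]\O`. The imine carbon has moved from carbon to nitrogen. C5-C1 breaks and N7-C1 forms. C3-C5 rises to a double bond, and N7-C3 drops to a single bond.

B: So C1 leaves one end of the chain C5, C3, N7 and arrives at the other end. Which atoms make up the ring at the saddle point?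

A: C1, C5, C3 and N7: the reacting atoms form a ring of four atoms there. The saddle point and the minima on both sides were optimised at B3LYP-D3(BJ)/def2-SVP. Every other level is a single point on those geometries.

B: Then the open questions. How high is the barrier for this shift of C1? What does going to each of the other levels do to that number?

A: The convention comes before any energy: unless something else is named, an energy here is an electronic energy at B3LYP-D3(BJ)/def2-SVP in the gas phase, and a barrier is counted from the minimum at the reactant end of the path.

B: Shifts ahead of barriers, please. Take away the dispersion term and keep the basis set.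

A: For that change, set against B3LYP-D3(BJ)/def2-SVP, B3LYP/def2-SVP//B3LYP-D3(BJ)/def2-SVP moves the barrier, counted from the minimum at the reactant end of the path, by 0.8 kcal/mol, which counts as about the same, both in electronic energy in the gas phase.

B: And the remaining level of the set?

A: There, set against B3LYP-D3(BJ)/def2-SVP, M06-2X/def2-TZVP//B3LYP-D3(BJ)/def2-SVP raises the barrier, counted from the minimum at the reactant end of the path, by 2.5 kcal/mol, both in electronic energy in the gas phase.

B: Now the barriers themselves, in that order of levels.

A: In the calculation, with the saddle point and the minima on both sides kept as optimised at B3LYP-D3(BJ)/def2-SVP, the barrier in electronic energy above the minimum at the reactant end of the path in the gas phase comes to 50.1 kcal/mol at B3LYP-D3(BJ)/def2-SVP, 50.9 kcal/mol at B3LYP/def2-SVP and 52.6 kcal/mol at M06-2X/def2-TZVP.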